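The groups around the reacting atoms can be read from the drawn step, `CO[C:9](=[CH2:7])[O:5][CH2:2][C:8](c1ccc(F)cc1)=[CH2:6]>>CO[C:9]([CH2:7][CH2:6][C:8](c1ccc(F)cc1)=[CH2:2])=[O:5]`. C9 bears a methoxy group and O5, and it is double-bonded to the methylene end C7. O5 is bonded to the methylene C2, which is attached to C8. C8 carries a fluorophenyl ring, with the fluorine opposite the point of attachment, and it is double-bonded to the methylene end C6.

The step drawn here, read from left to right, is a Claisen-type [3,3]-sigmatropic rearrangement of an allyl vinyl or allyl aryl ether, sulfide or amine. As drawn, C7-C6 forms and O5-C2 breaks; C9-O5 rises to a double bond, C2-C8 rises to a double bond, C7-C9 drops to a single bond and C8-C6 drops to a single bond. At the transition state the atoms C7, C9, O5, C2, C8 and C6 form a ring of six atoms, in the chair shape.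

From these structures the forecaster reasoned that the methoxy group on C9 would strengthen the developing carbonyl and ease the shift relative to a bare allyl vinyl ether. The aryl group on C8 was thought to stabilise the partial positive character on the allyl part as the carbon-oxygen bond loosens, which is probably mistaken, since C8 is the middle carbon of the allyl unit and such charge builds mainly on its ends. The forecaster judged the ring fluorine too remote to have much effect. It expected a barrier somewhat below that of a parent allyl vinyl ether. The forecaster expected the reaction energy to lie strongly downhill; it reasoned that a weak carbon-oxygen single bond and an enol-ether double bond would be traded for a strong carbonyl and a carbon-carbon single bond.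

The barrier of this one saddle point can be quoted as several numbers, each correct for its own zero, level and medium. For what follows, unless something else is named, barriers are counted from the reactant at its lowest located minimum and given in electronic energy, in the gas phase, at ωB97M-V/def2-TZVP//B3LYP-D3(BJ)/def2-SVP. The calculation gives a barrier of 24.8 kcal/mol at ωB97M-V/def2-TZVP//B3LYP-D3(BJ)/def2-SVP in the gas phase, in electronic energy, above the reactant at its lowest located minimum. The blind forecast of 25.0 kcal/mol for the barrier in electronic energy above the reactant at its lowest located minimum at ωB97M-V/def2-TZVP//B3LYP-D3(BJ)/def2-SVP in the gas phase was 0.2 kcal/mol too high, which counts as a hit.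

Another starting point lies on the path itself, and from it the same saddle point carries a barrier of 21.8 kcal/mol at ωB97M-V/def2-TZVP//B3LYP-D3(BJ)/def2-SVP in the gas phase, in electronic energy, above the minimum at the reactant end of the path.

The level of theory is the next thing to vary. One set of structures, the saddle point and the minima on both sides as optimised at B3LYP-D3(BJ)/def2-SVP, gives a barrier in electronic energy above the reactant at its lowest located minimum in the gas phase of 21.2 kcal/mol at B3LYP-D3(BJ)/def2-SVP, 25.1 kcal/mol at M06-2X/6-311+G(d,p), 26.6 kcal/mol at ωB97X-D/def2-SVP and 24.8 kcal/mol at ωB97M-V/def2-TZVP. Taking the first of the shifts, going from B3LYP-D3(BJ)/def2-SVP to M06-2X/6-311+G(d,p)//B3LYP-D3(BJ)/def2-SVP, in electronic energy in the gas phase, raises the barrier, counted from the reactant at its lowest located minimum, by 3.9 kcal/mol. In the same way, going from B3LYP-D3(BJ)/def2-SVP to ωB97X-D/def2-SVP//B3LYP-D3(BJ)/def2-SVP, in electronic energy in the gas phase, raises the barrier, counted from the reactant at its lowest located minimum, by 5.4 kcal/mol.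

The continuum media come last. Going from the gas phase to the SMD (solvation model based on density) continuum model of acetonitrile at B3LYP-D3(BJ)/def2-SVP, in electronic energy, lowers the barrier, counted from the reactant at its lowest located minimum, by 1.2 kcal/mol. Next, going from the gas phase to the SMD (solvation model based on density) continuum model of toluene at B3LYP-D3(BJ)/def2-SVP, in electronic energy, moves the barrier, counted from the reactant at its lowest located minimum, by 0.7 kcal/mol: the two values count as about the same. Finally, going from the gas phase to a conductor-like polarizable continuum model of toluene at B3LYP-D3(BJ)/def2-SVP, in electronic energy, moves the barrier, counted from the reactant at its lowest located minimum, by 0.6 kcal/mol: the two values count as about the same.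

The step leads to the ester `C=C(CCC(=O)OC)c1ccc(F)cc1`. The path has a -39.5 kcal/mol reaction energy at ωB97M-V/def2-TZVP//B3LYP-D3(BJ)/def2-SVP in the gas phase, in electronic energy, between the minima at the two ends of the path. The geometry's own level has a -38.7 kcal/mol reaction energy at B3LYP-D3(BJ)/def2-SVP in the gas phase, in electronic energy, between the minima at the two ends of the path. The reaction has a -36.5 kcal/mol reaction energy at ωB97M-V/def2-TZVP//B3LYP-D3(BJ)/def2-SVP in the gas phase, in electronic energy, between the reactant and the product, each at its lowest located minimum. The blind forecast of -20.0 kcal/mol for the reaction energy in electronic energy between the reactant and the product, each at its lowest located minimum at ωB97M-V/def2-TZVP//B3LYP-D3(BJ)/def2-SVP in the gas phase was 16.5 kcal/mol too high.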